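`N#C[C@H]([NH2:3])[CH:7]1C[CH2:9]1`

Four bonds are at stake in this case. N3-C7 forms and C9-H7 forms, while C7-H7 breaks and C7-C9 breaks. The reactant is `N#C[C@H]([NH2:3])[CH:7]1C[CH2:9]1`, the product `N#C[C@@H]1[NH2+:3][C-:7]1C[CH3:9]`. As drawn, the reactant carries a cyclopropane ring whose atom C7 bears the hydrogen H7 and is attached to the carbon that holds both the amino group and the cyano group. C9 is one of the two methylene members of that ring. In the product the three-membered carbon ring is gone. C9 has taken up H7 and stands at the end of an ethyl chain on C7, and a new three-membered ring contains N3, C7 and the carbon that bears the cyano group. The drawing places a positive formal charge on N3 and a negative one on C7.

The structures fix what has to happen and leave the manner open. Where on the path does the transition state lie? How high is it? Do the four bonds change as one event, or does the closure of the new ring have a place of its own on the path? Does the path pass through a minimum on the way?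

Two conventions are needed for what comes next. For the bonding, the charges are IAO charges and the bond orders are of Wiberg's kind, in the IAO basis. For the energies, barriers are counted from the minimum at the reactant end of the path; unless something else is named they are given in electronic energy, in the gas phase, at B3LYP-D3(BJ)/def2-SVP.

The point to examine at the outset is the top of the profile, with attention to where H7 stands between its two carbons and to the distance from N3 to C7. In the calculation, 20% into the stretch of the path in which the bonds change, the electronic energy at B3LYP-D3(BJ)/def2-SVP in the gas phase stands at 72.5 kcal/mol above the minimum at the reactant end of the path; N3-C7 is 2.34 Å long (bond order 0.05), C9-H7 is 1.18 Å long (0.67), C7-H7 is 1.53 Å long (0.25), C7-C9 is 1.89 Å long (0.41). On the location of the saddle point, the transition state comes at 20% of the stretch of the path in which the bonds change. The height of this point is, in the calculation, a barrier of 72.5 kcal/mol in electronic energy above the minimum at the reactant end of the path at B3LYP-D3(BJ)/def2-SVP in the gas phase. A single-point treatment on the same geometries yields a barrier of 69.7 kcal/mol in electronic energy above the minimum at the reactant end of the path at ωB97M-V/def2-TZVP//B3LYP-D3(BJ)/def2-SVP in the gas phase.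

The question of sequence can be taken up bond by bond against the ring closure. According to the calculation, along the path N3-C7 lags behind C9-H7, and along the path C7-C9 changes before N3-C7. The transfer of hydrogen and the opening of the carbon ring are related as well: along the path C9-H7 and C7-C9 change together. As to the overall form of the profile, the path runs in two stages through a single transition state, with no minimum between them.

What remains to be inspected is the far end of the stretch, where the interest lies in the contact between N3 and C7 and in the energy that the calculation assigns to the structure there: 98% into the stretch of the path in which the bonds change, the electronic energy at B3LYP-D3(BJ)/def2-SVP in the gas phase stands at 62.0 kcal/mol above the minimum at the reactant end of the path; N3-C7 is 1.72 Å long (bond order 0.68), C9-H7 is 1.10 Å long (0.96), C7-H7 is 2.55 Å long (0.01), C7-C9 is 2.41 Å long (0.03).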